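The forecaster had before it only the drawn structures, the list of bonds that change, and the statement of what was asked; it had no geometry of the saddle point and no energy. The reactant is `C[C:1]1=[N:6]N[CH:2]=[N:9]C1`, a six-membered ring that holds two carbon-nitrogen double bonds, C1-N6 and C2-N9. They lie across the ring from each other. A methylene group links C1 to N9 on one side, and the ring nitrogen that bears hydrogen links N6 to C2 on the other. C1 also carries the methyl group. In the product `C[C:1]12C[N:9]1[CH:2]1N[N:6]12` the bond C1-N9 forms and the bond C2-N6 forms. C1-N6 drops to a single bond, and C2-N9 drops to a single bond as well. The drawn product therefore has a four-membered ring of C1, N9, C2 and N6. The methylene group closes a three-membered ring on the C1-N9 edge, and the nitrogen that bears hydrogen closes a second three-membered ring on the C2-N6 edge.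

From these structures the forecaster reasoned that two double bonds adding across each other in a thermal closure would be electronically disfavoured. It reasoned further that the product, a cage of small rings sharing edges, should lie high above the reactant. On both counts the forecaster expected a very costly step. The forecaster inferred that a climb toward such a product should put the transition state late, with both new bonds already fairly short. The forecaster thought that lone-pair donation from the neighbouring ring nitrogen into C2 could help C2 toward N6, so it expected C2-N6 to be the shorter of the two forming contacts.

Geometry comes before energy here. At the saddle point the reacting atoms form a ring of four atoms, and the path runs in one stage. The optimised structure has a C1-N9 distance of 1.91 Å at the transition state, which may be set beside a C1-N9 distance of 1.49 Å at the product end of the path. On this contact, the blind forecast of 2.08 Å for C1-N9 at the transition state is 0.17 Å longer than the calculated value. The other forming contact is found with a C2-N6 distance of 1.70 Å, against a C2-N6 distance of 1.45 Å at the product end of the path. The blind forecast of 1.98 Å for C2-N6 at the transition state is 0.28 Å longer than the calculated value. The vibration that carries the molecule over the saddle point has a single imaginary frequency of 1207i cm-1.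

How far the bonding has changed at this geometry is a separate question from the distances, and it needs a convention: bond orders are Wiberg bond orders in the IAO basis and charges are IAO charges, at B3LYP-D3(BJ)/def2-SVP. By that count C1-N9 has made 35% of its change in bond order at the transition state, and C2-N6 has made 50% of its change in bond order. The two former double bonds are described by a bond order of 1.12 for C1-N6 and a bond order of 1.15 for C2-N9. For the pair of new bonds, on average the two forming bonds stand at 42% of their change in bond order. Regarding the place of the saddle point along the path, the blind forecast that the transition state would be late does not hold: the saddle point is central.

The charges on the four reacting atoms can be followed from the reactant. The calculation assigns C1 with a charge of 0.13 e at the reactant end of the path and C1 with a charge of 0.34 e at the transition state. Its partner in the new bond is N9, described by N9 with a charge of -0.33 e at the reactant end of the path and N9 with a charge of -0.51 e at the transition state.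

The energies remain, and their convention is stated once: energies are given in electronic energy at M06-2X/def2-TZVP//B3LYP-D3(BJ)/def2-SVP in the gas phase, unless something else is named, and a barrier is counted from the minimum at the reactant end of the path. The cage is reached with a 72.2 kcal/mol reaction energy in electronic energy between the minima at the two ends of the path at M06-2X/def2-TZVP//B3LYP-D3(BJ)/def2-SVP in the gas phase. For the height of the saddle point the three levels can be read side by side: on the geometries optimised at B3LYP-D3(BJ)/def2-SVP, the saddle point's and those of the minima on both sides, the barrier in electronic energy above the minimum at the reactant end of the path in the gas phase comes to 111.4 kcal/mol at B3LYP-D3(BJ)/def2-SVP, 101.5 kcal/mol at ωB97M-V/def2-TZVP and 102.2 kcal/mol at M06-2X/def2-TZVP. Against the last of these values, the blind forecast of 62.0 kcal/mol for the barrier in electronic energy above the minimum at the reactant end of the path at M06-2X/def2-TZVP//B3LYP-D3(BJ)/def2-SVP in the gas phase lies 40.2 kcal/mol under the calculated value.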